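`CC[C:9](C)=[N+:3]=[N-:1].C[C:5]#[CH:8]>>CC[C@@:9]1(C)[N:3]=[N:1][CH:8]=[C:5]1C`

`CC[C:9](C)=[N+:3]=[N-:1].COC[C:5]#[CH:8]>>CC[C@@:9]1(C)[N:3]=[N:1][CH:8]=[C:5]1COC`

Taken from left to right as drawn, each of the two reactions is a 1,3-dipolar cycloaddition of a diazo compound to an alkyne.

The methyl member and the methoxymethyl member start from the same diazo compound, in which C9 carries an ethyl group and a methyl group and is joined to N3, with N1 at the end of the chain. Its partner on the left-hand side is an alkyne with a terminal C8, which carries a hydrogen, and an inner carbon C5. In the methyl member, C5 carries a methyl group; in the methoxymethyl member, it carries a methoxymethyl group. On the right-hand side of each reaction stands one molecule with a ring of five atoms: C9, N3, N1, C8 and C5. Two bonds are new on that side, C9-C5 and N1-C8. The C9-N3 double bond drops to a single bond. The C5-C8 triple bond drops to a double bond. The formal charges on N3 and N1 are gone. The one changed group stands directly on C5, an atom whose bonds change, on the left-hand side. On the right-hand side it stands on that same atom, now a ring carbon joined to C9 and double-bonded to C8.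

Two reaction energies within 1.0 kcal/mol of each other are too close to call; otherwise the more negative one is named as the lower; the reaction energies compared are electronic ones, for the gas phase; the four numbers rest on the structures optimised at B3LYP-D3(BJ)/def2-SVP; both reaction energies are defined alike: the difference between the separate, relaxed molecules of the two sides, with the left-hand side subtracted. The reaction energies at B3LYP-D3(BJ)/def2-SVP are -56.5 kcal/mol (the methyl member) and -58.4 kcal/mol (the methoxymethyl member), so that the methoxymethyl member lies 1.9 kcal/mol lower. For the reaction energy at ωB97M-V/def2-TZVP the calculation returns -59.8 kcal/mol for the methyl member and -61.5 kcal/mol for the methoxymethyl member: a difference of 1.7 kcal/mol, and the methoxymethyl member lies lower. Run the methoxymethyl member's reaction forwards and the methyl member's backwards, on paper: the energy of that exchange is the methoxymethyl member's reaction energy less the methyl member's. Between B3LYP-D3(BJ)/def2-SVP and ωB97M-V/def2-TZVP the shifts in reaction energy are -3.3 kcal/mol for the methyl member, -3.1 kcal/mol for the methoxymethyl member; the difference was -1.9 kcal/mol and becomes -1.7 kcal/mol: a change of 0.2 kcal/mol. In this class, where 566 pairs of 491 reactions are counted, 0.5 kcal/mol is the median size of a difference's change, 2.5 kcal/mol that of a reaction energy's shift; in eight pairs out of ten the change is 1.4 kcal/mol or less; a lower member can be named at B3LYP-D3(BJ)/def2-SVP in 448 pairs: at ωB97M-V/def2-TZVP the same member is lower in 405, the other in 11, and the call is too close in 32; the pairs counted for the class include this pair. In the case of one more pair from this class, the difference at B3LYP-D3(BJ)/def2-SVP serves as the estimate at ωB97M-V/def2-TZVP, to within 1.4 kcal/mol eight times out of ten; in 405 of the 448 ranked pairs the lower member stays the same; one reaction energy alone shifts by 2.5 kcal/mol in the median, at least double the 0.5 kcal/mol of a difference; the accuracy of either level is not what these counts test. The rule, applied to this pair, misses by 0.2 kcal/mol, within the 1.4 kcal/mol allowed; the methoxymethyl member stays the lower member, at B3LYP-D3(BJ)/def2-SVP and at ωB97M-V/def2-TZVP.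

How often such an estimate holds was counted on some computed cases of the class; for further cases it may hold less often.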